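On seeing `C=[C:6](C)/[C:5](C)=[N:3]\[C:4](C)(C)[CH3:9]`, the forecaster pictured a single cyclic motion through H9, C9, C4, N3, C5 and C6. The drawn structures say what has to happen. H9 leaves the methyl carbon C9 of the tert-butyl group, so C9-H9 breaks. The same hydrogen arrives at the alkenyl carbon, and C6-H9 forms. Between these two ends, C4-N3 breaks and C5-C6 breaks. What remains are three molecules: `C=C(C)C`, `CC#N` and `C=CC`.

How high would such a step lie? The forecaster reasoned that a closed-shell neutral molecule would have to give up more sigma bonding than the step would return. It thought that the carbon-nitrogen triple bond of the nitrile would supply some pull, and that the methyl groups on C4 would steady whatever character builds up there. The forecaster concluded that the barrier should fall among those it considered typical of thermal fragmentations of this type.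

How far would the bonds have stretched? The forecaster argued that the sigma cleavages should be a good way through before the nitrile and the alkene could pay anything back, so it expected a strongly lengthened C5-C6. The hydrogen was expected to sit roughly midway between C9 and C6, with C9-H9 stretched accordingly. The forecaster judged that the energy change over the whole step would be small and that hydrogen transfer and cleavage would both be partial, so it guessed a central transition state.

What has to be known before anything else is the geometry of the saddle point, where the reacting atoms form a ring of six atoms. Start with the hydrogen. The optimised reactant has C9-H9 at 1.10 Å at the reactant end of the path, and at the top of the path the calculation finds C9-H9 at 1.45 Å at the transition state. On this stretch, the forecast of 1.38 Å for C9-H9 came out 0.07 Å too short, which counts as a hit. Where does the hydrogen stand relative to its new partner? C6-H9 at the transition state, 1.26 Å, is shorter than C9-H9, 1.45 Å.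

Next the carbon-carbon cleavage. The starting structure shows C5-C6 at 1.51 Å at the reactant end of the path, and the saddle point shows C5-C6 at 2.00 Å at the transition state. The forecast of 2.15 Å for C5-C6 came out 0.15 Å too long, which counts as a hit. The other sigma bond of the ring goes from C4-N3 at 1.47 Å at the reactant end of the path to C4-N3 at 2.01 Å at the transition state.

Lengths alone say little about how much bonding is left, and a second measure is needed. A convention comes with it: charges are IAO charges and bond orders are Wiberg bond orders in the IAO basis, at B3LYP-D3(BJ)/def2-SVP. For the two heavy-atom cleavages, the bond order of C4-N3 at the transition state, 0.41, and that of C5-C6, 0.42, are about the same. The remaining two bonds of the ring appear as C4-C9 with a bond order of 1.36 at the transition state and C5-N3 with a bond order of 2.39. Does any charge pile up on the travelling hydrogen? It carries a charge of 0.13 e on H9 at the reactant end of the path and a charge of 0.17 e on H9 at the transition state. Its receiving carbon has a charge of 0.00 e on C6 at the reactant end of the path and a charge of -0.09 e on C6 at the transition state.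

How evenly do the four events share the work? C9-H9 stands at 63% of its change in bond order, and C5-C6 stands at 56% of its change in bond order. On average the four forming and breaking bonds stand at 59% of their change in bond order, and the ring shows a synchronicity of 0.98 at the transition state. As for the course of the reaction, the path runs in one stage. On the place of the saddle point along that course, the blind forecast that the transition state would be central holds: the transition state is central.

Only now does the question of energy come up, and it needs its terms fixed: the level is ωB97M-V/def2-TZVP//B3LYP-D3(BJ)/def2-SVP in the gas phase and the energies are given in electronic energy, unless something else is named; a barrier is counted from the minimum at the reactant end of the path. The three fragments lie at a reaction energy of 15.6 kcal/mol in electronic energy between the minima at the two ends of the path at ωB97M-V/def2-TZVP//B3LYP-D3(BJ)/def2-SVP in the gas phase. What does the climb cost? The computed path has a barrier in electronic energy above the minimum at the reactant end of the path at ωB97M-V/def2-TZVP//B3LYP-D3(BJ)/def2-SVP in the gas phase that comes to 84.1 kcal/mol. Set against that figure, the blind forecast of 52.0 kcal/mol for the barrier in electronic energy above the minimum at the reactant end of the path at ωB97M-V/def2-TZVP//B3LYP-D3(BJ)/def2-SVP in the gas phase came out 32.1 kcal/mol too low.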